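`C[O:7][C@@H:9](C)/[C:2](N)=[CH:5]/C`

In this case the groups on the reacting atoms can be read straight from the drawing. C9 carries a methyl group, a hydrogen and the methoxy oxygen O7. C9 is joined to C2, which bears an amino group and is double-bonded to C5, and C5 carries a methyl group and a hydrogen. The reaction as drawn is `C[O:7][C@@H:9](C)/[C:2](N)=[CH:5]/C>>C[O:7][C@H:5](C)/[C:2](N)=[CH:9]/C`. The bond C5-O7 forms and C9-O7 breaks, so the methoxy group passes from one end of the three-carbon unit to the other. C2-C5 drops to a single bond and C9-C2 rises to a double bond. Reactant and product share one constitution, and the stereocentre moves from C9 to C5. At the transition state the reacting atoms form a ring of four atoms.

The forecaster reasoned that such a path should be degenerate, with the saddle at its midpoint by symmetry. It inferred a central transition state, with the two carbon-oxygen bonds changing together. A single saddle of symmetric geometry should also mean a path in one stage, with no plateau resembling an intermediate. For the height, the forecaster reasoned that a concerted shift of one atom over three carbons should be electronically disfavored. It pictured oxygen bridging both termini in a four-membered arrangement of partly ionic character. It expected the amino group on C2 to give only modest stabilization through cross-conjugation. The methyl groups on C5 and C9 should help a little with positive charge at the termini. The barrier was therefore expected to stand above typical substitution barriers and somewhat below an unassisted shift of this kind.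

The calculation can now be followed along the path. What follows is electronic energy at B3LYP-D3(BJ)/def2-SVP in the gas phase wherever nothing else is named, with each barrier counted from the minimum at the reactant end of the path. Bond orders are Wiberg bond orders in the IAO basis and charges are IAO charges.

Attention belongs on O7 and its two carbons, C9 and C5. 1% into the stretch of the path in which the bonds change, the electronic energy at B3LYP-D3(BJ)/def2-SVP in the gas phase stands at 39.2 kcal/mol above the minimum at the reactant end of the path; C5-O7 is 2.48 Å long (bond order 0.04), C9-O7 is 1.57 Å long (0.86).

Where does the transition state lie? The transition state lies at 50% of the stretch of the path in which the bonds change. The blind forecast that the transition state would be central holds: the two forming and breaking bonds have made 50% of their change in bond order at the transition state, on average: by that measure (under 40% early, over 60% late) it is central; where it lies on the way, in per cent of the stretch, is another measure.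

Back to O7 and the same two carbons. 50% into the stretch of the path in which the bonds change, the electronic energy at B3LYP-D3(BJ)/def2-SVP in the gas phase stands at 66.2 kcal/mol above the minimum at the reactant end of the path; C5-O7 is 2.27 Å long (bond order 0.34), C9-O7 is 2.27 Å long (0.34). The point at 50% of that stretch is not the path's end: its energy stands 66.2 kcal/mol above the minimum at the product end of the path. The calculation gives a 0.0 kcal/mol reaction energy in electronic energy between the minima at the two ends of the path at B3LYP-D3(BJ)/def2-SVP in the gas phase.

In what order do the two carbon-oxygen bonds change? The blind forecast that the two bonds would change together along the path does not hold: along the path C9-O7 changes before C5-O7. C9-O7 reaches half of its change at 35% of the stretch of the path in which the bonds change, and C5-O7 reaches half of its change at 65% of that stretch.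

The blind forecast that the path would run in one stage holds: along the path the bonds change in one stage.

How high is the saddle? The computed answer is a barrier in electronic energy above the minimum at the reactant end of the path at ωB97M-V/def2-TZVP//B3LYP-D3(BJ)/def2-SVP in the gas phase that comes to 70.9 kcal/mol. Beside it stands a barrier in electronic energy above the minimum at the reactant end of the path at B3LYP-D3(BJ)/def2-SVP in the gas phase that comes to 66.2 kcal/mol. The blind forecast of 42.0 kcal/mol for the barrier in electronic energy above the minimum at the reactant end of the path at B3LYP-D3(BJ)/def2-SVP in the gas phase came out 24.2 kcal/mol too low.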